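How does the silyl group get from one end of the three-carbon chain to the other?

Good question, and the way to answer it is to begin at the reactant end of the path and read the drawing slowly: `FC(F)(F)c1ccc(/[CH:7]=[CH:3]/[CH2:4][SiH3:2])cc1>>FC(F)(F)c1ccc([C@@H:7]([CH:3]=[CH2:4])[SiH3:2])cc1`. Take the left side. The silicon, Si2, carries three hydrogens and is bonded to the methylene carbon C4. C4 is joined to C3 by a single bond, and C3 is joined to C7 by a double bond. C7 carries the benzene ring, and at the opposite corner of that ring sits the trifluoromethyl group. Now the right side. Si2 is bonded to C7, which also keeps the ring and one hydrogen, and C3 and C4 form a terminal vinyl group. So the silyl group has moved from one end of the chain C4, C3, C7 to the other, and the ring stays on C7.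

The step drawn here, read from left to right, is a 1,3-silyl shift of an allylsilane.

Si2-C7 forms, and Si2-C4 breaks. In the chain, C4-C3 rises to a double bond and C3-C7 drops to a single bond. Notice that the trifluoromethyl group and the ring carry no change in the drawing, which leaves us with Si2 and the chain to watch.

Two conventions help from here on. For energies, barriers are counted from the minimum at the reactant end of the path; unless something else is named they are given in electronic energy, in the gas phase, at B3LYP-D3(BJ)/def2-SVP. For bonds, by bond order is meant the Wiberg bond order in the IAO basis.

Si2 is the atom to watch, with its two partners C4 and C7: 3% into the stretch of the path in which the bonds change, the electronic energy at B3LYP-D3(BJ)/def2-SVP in the gas phase stands at 19.9 kcal/mol above the minimum at the reactant end of the path; Si2-C7 is 2.76 Å long (bond order 0.04), Si2-C4 is 1.95 Å long (0.82).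

Where does the transition state lie? The transition state comes at 53% of the stretch of the path in which the bonds change. For that saddle point the calculation gives a barrier of 47.5 kcal/mol in electronic energy above the minimum at the reactant end of the path at B3LYP-D3(BJ)/def2-SVP in the gas phase. Beside it stands a barrier of 46.8 kcal/mol in electronic energy above the minimum at the reactant end of the path at ωB97M-V/def2-TZVP//B3LYP-D3(BJ)/def2-SVP in the gas phase.

How far have the bond orders of Si2-C4 and Si2-C7 moved at that point? The two forming and breaking bonds have made 53% of their change in bond order at the transition state, on average: by that measure (under 40% early, over 60% late) it is central; where it lies on the way, in per cent of the stretch, is another measure. Which of the two bonds has come further there? Si2-C4 is further along than Si2-C7 at the transition state.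

Do Si2-C4 and Si2-C7 change together, or one after the other? Along the path Si2-C7 lags behind Si2-C4. Si2-C4 reaches half of its change at 35% of the stretch of the path in which the bonds change, and Si2-C7 reaches half of its change at 67% of that stretch. Along the path the bonds change in one stage.

Then look once again at Si2, C7 and C4: 74% into the stretch of the path in which the bonds change, the electronic energy at B3LYP-D3(BJ)/def2-SVP in the gas phase stands at 40.5 kcal/mol above the minimum at the reactant end of the path; Si2-C7 is 2.14 Å long (bond order 0.55), Si2-C4 is 2.60 Å long (0.07). At 74% of that stretch the path is not yet at its end: the energy there lies 34.0 kcal/mol above the minimum at the product end of the path. The step has a reaction energy of 6.5 kcal/mol in electronic energy between the minima at the two ends of the path at B3LYP-D3(BJ)/def2-SVP in the gas phase.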